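The drawn structures come first: `[CH:2]#[C:8]c1cc(cnc1)N1[C@@H]2CNC[C@@H]2C1.c1(ccc(cc1)C[N:6]=[N+:5]=[N-:7])F>>c1(ccc(cc1)C[n:6]1[c:8]([cH:2][n:7][n:5]1)-c1cc(cnc1)N1C[C@H]2CNC[C@H]21)F`. On the left stand two molecules. The substrate carries a terminal alkyne on a pyridine ring, with C8 bonded to the ring and C2 bearing the hydrogen. The same ring also carries a fused bicyclic group through one of its nitrogens, and that group holds a second ring nitrogen. In the fluorobenzyl azide, the chain N6, N5 and N7 hangs from a benzylic carbon, with N6 bonded to that carbon and N7 at the open end. The aromatic ring of the benzyl group bears fluorine opposite that carbon. On the right the bonds C2-N7 and C8-N6 have formed, and C2, C8, N6, N5 and N7 make up the triazole ring. In the product the pyridine ring on C8 and the benzyl group on N6 are neighbours. Read left to right, the step is a cycloaddition of an azide to a terminal alkyne that gives the 1,5-triazole.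

The forecaster saw the drawings, the changing bonds, the method and the questions, but no number. The forecaster reasoned that the azide would have to bend strongly at its central nitrogen, and that the alkyne would have to bend away from linearity. It thought that much of the cost would lie in this distortion. It expected orbital interaction at the transition state to repay that cost only in part. The forecaster argued that contact between the two partners would be lost and would add to the barrier. A slight further rise should come from contact between the benzyl group and the pyridine ring in this orientation. For the geometry, the forecaster expected the terminal carbon C2 to approach N7 closely. It reasoned that C8-N6 would join two substituted centres, so that repulsion between the aryl and benzyl groups should hold that bond back. It also thought that the aryl group would stabilise developing character at C8, and that this would favour a longer bond there.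

The energy of the step is the next question. Gas-phase electronic energy is meant, measured from the complex of both partners. OrbMol v2 (a neural network potential) supplied both geometries and energies. The potential was fitted to ωB97M-V with def2-TZVPD. A small network trained on like steps at the potential's target DFT level corrected geometries and energies alike. For this pair of molecules the calculation arrives at a barrier of 22.3 kcal/mol. The blind guess of 23.0 kcal/mol for the barrier was 0.7 kcal/mol too high. The step as a whole has an energy change of -70.2 kcal/mol between the minima at either end. A single conformer and arrangement of the partners was followed, and a lower one is not ruled out.

The geometry comes next, and with it the bonding at the transition state. Bond orders (Wiberg) and charges come from GFN2-xTB. The two forming bonds show a bond order of 0.30 for C2-N7 in the transition state and a bond order of 0.23 for C8-N6. The alkyne bond and the two nitrogen-nitrogen bonds of the azide stand at a bond order of 2.53 for C2-C8, a bond order of 1.48 for N6-N5 and a bond order of 2.04 for N5-N7. For comparison with the saddle point, the optimised structure on the product side has a C2-N7 distance of 1.36 Å at the product end of the path and a C8-N6 distance of 1.36 Å in the path's last minimum. The saddle point itself has C2-N7 of length 2.11 Å in the transition structure. The forecast of 2.05 Å for C2-N7 came out 0.06 Å too short. The other forming bond shows C8-N6 measuring 2.16 Å in the transition state. The forecast of 2.24 Å for C8-N6 proved 0.08 Å too long.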